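What sits on the reacting atoms in `c1ccc(O[C:9]([CH:6]=[C:8]=[O:10])=[O:4])cc1.CC[CH:5]=[O:7]>>CC[C@@H:5]1[O:4][C:9](Oc2ccccc2)=[CH:6][C:8](=[O:10])[O:7]1`? C8 is the central carbon of a ketene, with O10 on one side and C6 on the other. C6 carries one hydrogen and links to C9, and C9 bears a phenoxy group and the carbonyl oxygen O4. On the other partner, C5 is the aldehyde carbon, with an ethyl group and a hydrogen, and O7 is its oxygen.

What has to change? O4-C5 forms, C8-O7 forms, C5-O7 drops to a single bond, C6-C8 drops to a single bond, O4-C9 drops to a single bond, and C9-C6 rises to a double bond. The product as drawn holds a six-membered ring. As drawn, from left to right, this step is a [4+2] cycloaddition of an alpha-oxoketene with a carbonyl compound to a 1,3-dioxin-4-one.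

What might one anticipate from these structures alone? The forecaster reasoned that C8 should be strongly electrophilic because of the cumulated double bonds and the attached acyl group. It reasoned that O7 should be a decent nucleophile. The forecaster judged the ring closure geometrically easy, and it expected a low barrier for a cycloaddition. The forecaster thought that consuming a ketene would be strongly favourable. It judged the product ring somewhat fragile, and it expected that fragility to temper the net energy release.

How high is the saddle point, once the energy is named? What follows is electronic energy at ωB97M-V/def2-TZVP on geometries from B3LYP-D3(BJ)/def2-SVP in the gas phase wherever nothing else is named, with each barrier counted from the separated molecules. The calculation arrives at a barrier in electronic energy above the separated molecules at ωB97M-V/def2-TZVP//B3LYP-D3(BJ)/def2-SVP in the gas phase that comes to 3.5 kcal/mol. The blind forecast of 11.0 kcal/mol for the barrier in electronic energy above the separated molecules at ωB97M-V/def2-TZVP//B3LYP-D3(BJ)/def2-SVP in the gas phase came out 7.5 kcal/mol too high.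

What does zero-point motion do to that figure? The saddle point now stands at a barrier in electronic energy with zero-point energy above the separated molecules at ωB97M-V/def2-TZVP//B3LYP-D3(BJ)/def2-SVP in the gas phase that comes to 5.4 kcal/mol. And enthalpy? Here the climb comes to a barrier in enthalpy above the separated molecules at ωB97M-V/def2-TZVP//B3LYP-D3(BJ)/def2-SVP in the gas phase that comes to 4.8 kcal/mol. What of free energy? The harmonic treatment yields a barrier in free energy (harmonic, 1 atm) above the separated molecules at ωB97M-V/def2-TZVP//B3LYP-D3(BJ)/def2-SVP in the gas phase that comes to 18.6 kcal/mol.

Does that depend on how soft vibrations are handled? The treatment of low modes after Grimme gives each vibration an entropy between that of a harmonic oscillator and that of a free rotor, closer to the rotor the softer the vibration, while zero-point energy and enthalpy stay harmonic. That treatment yields a barrier in free energy (low modes after Grimme, 1 atm) above the separated molecules at ωB97M-V/def2-TZVP//B3LYP-D3(BJ)/def2-SVP in the gas phase that comes to 19.2 kcal/mol.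

The standard state still needs asking about. With the molar standard state, the harmonic figure becomes a barrier in free energy (harmonic, 1 M) above the separated molecules at ωB97M-V/def2-TZVP//B3LYP-D3(BJ)/def2-SVP in the gas phase that comes to 16.7 kcal/mol. The same standard state with low modes after Grimme brings a barrier in free energy (low modes after Grimme, 1 M) above the separated molecules at ωB97M-V/def2-TZVP//B3LYP-D3(BJ)/def2-SVP in the gas phase that comes to 17.3 kcal/mol.

Where does the step lead? The path ends with a reaction energy of -15.0 kcal/mol in electronic energy between the minima at the two ends of the path at ωB97M-V/def2-TZVP//B3LYP-D3(BJ)/def2-SVP in the gas phase. The calculation also holds a reaction energy of -14.6 kcal/mol in electronic energy between the minima at the two ends of the path at B3LYP-D3(BJ)/def2-SVP in the gas phase. The step finally shows a reaction energy of -21.1 kcal/mol in electronic energy between the separate, relaxed molecules of the two sides at ωB97M-V/def2-TZVP//B3LYP-D3(BJ)/def2-SVP in the gas phase. As for the overall balance, the blind forecast of -23.0 kcal/mol for the reaction energy in electronic energy between the separate, relaxed molecules of the two sides at ωB97M-V/def2-TZVP//B3LYP-D3(BJ)/def2-SVP in the gas phase came out 1.9 kcal/mol too low, which counts as a hit.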